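How does the ring ketone in `O=C[C:8]1=[CH:7][CH2:4][C:2](=[O:1])[CH2:6]1>>O=C[C:8]([CH:7]=[CH2:4])=[CH2:6].[C-:2]#[O+:1]` come apart, and how high is the barrier for that step?

Start with what is drawn on the left. The ketone carbon C2 carries O1 as a double-bonded oxygen, and its two ring neighbours are the methylene carbons C4 and C6. C4 is joined to C7, a ring carbon with one hydrogen, and C6 is joined to C8. C7 and C8 share the ring's carbon-carbon double bond, and C8 also carries an aldehyde group outside the ring.

The step drawn here, read from left to right, is a cheletropic loss of carbon monoxide from a cyclic ketone to a diene.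

The ring holds five carbon atoms: C2, C4, C7, C8 and C6. Two bonds break, C4-C2 and C6-C2, and both belong to the ketone carbon, so C2 leaves the ring with O1 as its one partner. The ring is then open, and the four remaining ring carbons form a chain running C4, C7, C8, C6. C4-C7 rises to a double bond. C8-C6 rises to a double bond. C7-C8 drops to a single bond. C4 and C6 are now the methylene ends of the diene `[CH2:4]=[CH:7][C:8](=[CH2:6])C=O`, with the aldehyde group on C8 beside the new vinyl arm. No hydrogen changes its carbon. In `[C-:2]#[O+:1]`, C2 and O1 are drawn with a triple bond, a formal negative charge on C2 and a formal positive charge on O1.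

Gas phase, electronic energies, barriers from the reactant at its lowest located minimum; the geometries come from B3LYP-D3(BJ)/def2-SVP.

This step's barrier reads 52.5 kcal/mol at B3LYP/def2-SVP and 51.7 kcal/mol at B3LYP-D3(BJ)/def2-SVP, a move by -0.8 kcal/mol.

In its class, 378 steps computed alike, the same change comes to -1.1 kcal/mol in the median and to between -1.8 kcal/mol and -0.6 kcal/mol in eight of ten: this step lies inside that span.

Add the class's median to a barrier at B3LYP/def2-SVP: in eight of ten or more of these steps the sum lay within 0.7 kcal/mol of the barrier at B3LYP-D3(BJ)/def2-SVP; on a next step of the class allow for as much.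

For this step too the sum came within the allowance: 51.4 kcal/mol, 0.3 kcal/mol from its barrier at B3LYP-D3(BJ)/def2-SVP.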